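This discussion begins at the reactant end of the path, where each bond is still as drawn. The step reads `COC(=O)[N-:3][N+:5](C)=[CH2:8].FC(F)(F)[C:2]#[CH:9]>>COC(=O)[N:3]1[N:5](C)[CH2:8][C:2](C(F)(F)F)=[CH:9]1`. The step drawn here, read from left to right, is a 1,3-dipolar cycloaddition of an azomethine imine to an alkyne.

The azomethine imine holds a chain of three atoms. N3 bears the formal negative charge and the methoxycarbonyl group, N5 bears the formal positive charge and a methyl group, and C8 is a methylene end joined to N5 by a double bond. A single bond links N3 and N5. In the alkyne, C2 bears the trifluoromethyl group, C9 bears a hydrogen, and a triple bond links the two.

Reading across the arrow, two bonds form: C8-C2 and N3-C9. The drawn product holds a five-membered ring with its two nitrogens adjacent. Its members are N3, N5, C8, C2 and C9, in that sequence around the ring. C8-N5, double on the left, drops to a single bond. C2-C9, triple on the left, stands as a double bond in the ring, with the trifluoromethyl group still on C2 and the hydrogen still on C9. The formal charges on N3 and N5 are gone from the drawing, where each nitrogen has three bonds.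

What the drawing leaves open can be put as questions, taken in turn along the path. Throughout, the setting, unless another is named: electronic energy, B3LYP-D3(BJ)/def2-SVP, the gas phase, with a barrier measured from the complex of the two partners. For the bonds in question, the bond orders are of Wiberg's kind, in the IAO basis and the charges are IAO charges.

The pairs of atoms to watch are C8 with C2 and N3 with C9: once 1% of the stretch of the path in which the bonds change lies behind, the electronic energy at B3LYP-D3(BJ)/def2-SVP in the gas phase has come to 2.4 kcal/mol above the complex of the two partners; C8-C2 measures 2.80 Å (bond order 0.06), N3-C9 measures 2.48 Å (0.09).

Where does the transition state lie? The transition state comes at 33% of the stretch of the path in which the bonds change. How far have the two forming bonds changed at the transition state? The two forming bonds have made 21% of their change in bond order at the transition state, on average: by that measure (under 40% early, over 60% late) it is early; where it lies on the way, in per cent of the stretch, is another measure. How high is the barrier on this path? The calculation finds a barrier that comes to 5.1 kcal/mol in electronic energy above the complex of the two partners at B3LYP-D3(BJ)/def2-SVP in the gas phase. Beside it stands a barrier that comes to 7.3 kcal/mol in electronic energy above the complex of the two partners at ωB97M-V/def2-TZVP//B3LYP-D3(BJ)/def2-SVP in the gas phase.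

Along the path the bonds change in one stage. C8 and C2, and N3 and C9, are the atoms to look at once more: once 97% of the stretch of the path in which the bonds change lies behind, the electronic energy at B3LYP-D3(BJ)/def2-SVP in the gas phase has come to 46.6 kcal/mol below the complex of the two partners; C8-C2 measures 1.57 Å (bond order 0.95), N3-C9 measures 1.50 Å (1.03). The path goes on beyond the point at 97% of that stretch: the energy there is still 20.4 kcal/mol above the minimum at the product end of the path. The calculation gives a reaction energy that comes to -67.0 kcal/mol in electronic energy between the minima at the two ends of the path at B3LYP-D3(BJ)/def2-SVP in the gas phase.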